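I begin with what the forecaster had. It had the drawn structures, the bonds that change, the level and the medium. It had no number of the calculation. I write the step down before anything else: `c1(n[c:4]([Cl:9])c2cnn(Cc3c(cc(cc3)Br)F)c2n1)N.c1c[n-:6]cc1>>c1(n[c:4](-[n:6]2cccc2)c2c(n(Cc3c(F)cc(Br)cc3)nc2)n1)N.[Cl-:9]`.

The change drawn is an attack by an anion on a halogen-bearing aromatic carbon.

I read the drawing. The substrate carries an amino group, a fused pyrazole ring and a benzyl group with bromine and fluorine on its ring. C4 bears Cl9. The pyrrolide is a five-membered ring. Its negative charge is drawn on N6. Two bonds change: C4-N6 forms and C4-Cl9 breaks. In the product N6 is bonded to C4, and Cl9 is a chloride ion.

Now the forecaster's reasoning, as I follow it. The forecaster reasoned that the adjacent ring nitrogen and the second pyrimidine nitrogen would activate C4. It argued that the amino group and the fused pyrazole would reduce that activation by donating into the ring. The forecaster thought pyrrolide a moderate nucleophile with its charge partly spread over the ring. The forecaster expected the anion to bind fairly firmly to the substrate in the reactant. It reasoned that part of that binding would have to be given up to reach C4, which would raise the barrier. The forecaster inferred a figure for the barrier from these points. The forecaster judged chloride a much better leaving group than pyrrolide. It thought the loss of chloride would be favourable. It expected C4-Cl9 to be stretched at the saddle point. It expected C4-N6 to stay long compared with a normal single bond.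

I turn to the calculation. Gas-phase free energy (298 K and 1 atm, low modes after Grimme) is meant, counted from the complex of both partners, where nothing else is named. Behind energies and coordinates stands OrbMol v2 (a neural network potential).

I take the balance of the step first. The step comes with a reaction energy of -32.1 kcal/mol between the minima at either end, where the products stay together as one complex.

How high is the saddle point? This step has a barrier of 8.0 kcal/mol. The blind forecast of 11.0 kcal/mol for the barrier lay 3.0 kcal/mol too high. The barrier belongs to one initial conformer.

I move on to the bonds at the saddle point. Wiberg bond orders and charges are those of GFN2-xTB. The computation returns C4-N6 with a bond order of 0.30 at the saddle and C4-Cl9 with a bond order of 0.93.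

What about the charge? The pyrrolide has given up charge at the transition state, and the substrate has taken up charge at the saddle point.

I want the lengths now, and I take the breaking bond. I read C4-Cl9 at 1.74 Å at the reactant end of the path. Beside it I set C4-Cl9 at 1.75 Å at the transition state. The forecast of 2.00 Å for C4-Cl9 proved 0.25 Å too long.

The forming bond remains. The computed structure has C4-N6 measuring 1.38 Å at the path's end. Against that I put C4-N6 at 2.16 Å at the saddle point. The guess of 1.90 Å for C4-N6 ended up 0.26 Å too short. The potential was fitted to ωB97M-V with def2-TZVPD. A shift fitted to DFT on similar steps lowered the energy of the saddle point by three tenths of a kcal/mol.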